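Here is the step on the board, and we read it from left to right: `C1CO[B:9]([CH3:6])O1.Fc1c(F)c(F)c([C:4](=[O:2])[OH:1])c(F)c1F>>[CH4:6].Fc1c(F)c(F)c([C:4]([O:2][B:9]2OCCO2)=[O:1])c(F)c1F`.

The forecaster pictured a cyclic, concerted transition state on seeing these structures. It reasoned that such a geometry should keep the barrier from being extreme.

As drawn, from left to right, this step is a protonolysis of a carbon-boron bond by a carboxylic acid through a six-membered ring. Partner A is `[CH3:6][B:9]1OCCO1`, which bears C6 and B9, and partner B is `[O:2]=[C:4]([OH:1])c1c(F)c(F)c(F)c(F)c1F`, which bears O1, O2, C4 and H1.

Let us read the drawing slowly. In partner A, B9 stands in a five-membered ring with two oxygens and two carbons, and it carries C6 as a methyl group. In partner B, C4 carries O1 with its H1, the carbonyl oxygen O2 and a pentafluorophenyl ring. Two bonds form, B9-O2 and C6-H1. Two bonds break, B9-C6 and H1-O1. As drawn, O1-C4 gains double-bond character and C4-O2 drops to a single bond. Walking round B9, C6, H1, O1, C4 and O2, we count six atoms, and these reacting atoms form the ring of the transition state.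

What should that ring cost? The forecaster reasoned that the two ring oxygens should donate into the empty orbital of boron and leave boron only moderately Lewis acidic. It thought that coordination of the carbonyl oxygen to boron would be possible but not strongly downhill. The forecaster argued that the pentafluorophenyl ring should make the oxygen-hydrogen bond cheaper to break. The forecaster judged the methyl carbon to be the hard part, a very poor proton acceptor with no lone pair. It reasoned that the carbon-hydrogen bond would form only once the boron-carbon bond had stretched considerably. It expected boron to have begun bonding to the carbonyl oxygen by then. The forecaster reasoned that a strong boron-oxygen bond and methane should make the overall step exothermic. It argued that this should pull the saddle point toward the reactants, and that the poor basicity of carbon should push it later. The forecaster concluded that the transition state should be central. It guessed a figure for the barrier and a length each for the stretched boron-carbon bond and the forming carbon-hydrogen bond.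

Now we go round the optimised structure. We begin with the bond that leaves boron: the calculation has B9-C6 at 1.56 Å at the reactant end of the path, then B9-C6 at 1.82 Å at the transition state. The forecast of 2.02 Å for B9-C6 is 0.20 Å longer than the calculated value.

Next comes the new bond to the methyl carbon, where we find C6-H1 at 1.36 Å, then C6-H1 at 1.10 Å at the product end of the path. The blind forecast of 1.42 Å for C6-H1 at the transition state is 0.06 Å longer than the calculated value and counts as a hit.

For the old bond of the proton we read H1-O1 at 1.00 Å at the reactant end of the path, then H1-O1 at 1.28 Å at the transition state. The new boron-oxygen bond runs from B9-O2 at 1.55 Å to B9-O2 at 1.39 Å at the product end of the path.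

Next we ask about bond orders and charges, and the charges are IAO charges and the bond orders are of Wiberg's kind, in the IAO basis, at B3LYP-D3(BJ)/def2-SVP. Around boron, B9-O2 has made 69% of its change in bond order at the transition state, and B9-C6 has made 42% of its change in bond order. Around the proton, H1-O1 has made 48% of its change in bond order, and C6-H1 has made 38% of its change in bond order. On average the four forming and breaking bonds stand at 49% of their change in bond order. The blind forecast that the transition state would be central holds: the transition state is central.

At the transition state, C6-H1 is less advanced than B9-O2, and at the transition state, B9-O2 is further along than B9-C6. The four bonds show a synchronicity of 0.87 at the transition state. The path runs in one stage. In the carboxyl unit we see an O1-C4 bond order of 1.47 at the transition state and a C4-O2 bond order of 1.33. On the carbonyl oxygen we see O2 with a charge of -0.46 e at the reactant end of the path and O2 with a charge of -0.35 e at the transition state. Between the partners, partner B has given up 0.14 e of charge at the transition state, and partner A has taken up 0.14 e of charge at the transition state. On the orbitals, the gap from the HOMO of partner B to the LUMO of partner A at B3LYP-D3(BJ)/def2-SVP, 8.7 eV, is larger than the gap from the HOMO of partner A to the LUMO of partner B at B3LYP-D3(BJ)/def2-SVP, 5.5 eV.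

Now we come to the energies: what follows is electronic energy at B3LYP-D3(BJ)/def2-TZVP on geometries from B3LYP-D3(BJ)/def2-SVP in the gas phase, with each barrier counted from the separated molecules, wherever nothing else is named. Across the whole step the calculation has a reaction energy of -20.0 kcal/mol between the separate, relaxed molecules of the two sides, in electronic energy at B3LYP-D3(BJ)/def2-TZVP//B3LYP-D3(BJ)/def2-SVP in the gas phase.

What does it take to bring the partners to the saddle point? The 49.0 kcal/mol of electronic energy to distort partner A, the 36.0 kcal/mol of electronic energy to distort partner B and the electronic interaction energy of -62.0 kcal/mol between them add up to the barrier of 23.0 kcal/mol in electronic energy above the separated molecules at B3LYP-D3(BJ)/def2-SVP in the gas phase. The electronic distortion energy of partner A at B3LYP-D3(BJ)/def2-SVP in the gas phase, 49.0 kcal/mol, is larger than that of partner B, 36.0 kcal/mol.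

For the climb itself, we write on the board a barrier that comes to 29.7 kcal/mol above the separated molecules, in electronic energy at B3LYP-D3(BJ)/def2-TZVP//B3LYP-D3(BJ)/def2-SVP in the gas phase. The blind forecast of 25.0 kcal/mol for the barrier in electronic energy above the separated molecules at B3LYP-D3(BJ)/def2-TZVP//B3LYP-D3(BJ)/def2-SVP in the gas phase lies 4.7 kcal/mol under the calculated value.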